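Read nothing in that is not drawn. The step in question is `Cl[C:3][CH2:4]c1cccnc1>>Cl/[CH:3]=[CH:4]/c1cccnc1`. On the left, C3 carries a chlorine atom and one bond to C4, and nothing else: it bears no hydrogen. Next to it, C4 is a methylene carbon: it holds two hydrogens, one of them named H4, and it carries the ring. The ring is a pyridine, six-membered, with one nitrogen, and it is attached through a carbon that is not adjacent to that nitrogen. The ring stands on C4, the chlorine stands on C3, and neither group changes its place across the arrow. On the right, C3 carries the chlorine and the former H4, while C4 carries the ring and its remaining hydrogen. As drawn, from left to right, this step is a 1,2-shift of hydrogen in a singlet carbene.

Set the two sides against each other and the bookkeeping is plain. H4-C4 breaks. H4-C3 forms. C4-C3 rises to a double bond. The chlorine atom and the ring keep their bonds as drawn. The one atom that moves from carbon to carbon is H4. The drawing gives the bookkeeping and stops there; energies and distances have to come from the calculation.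

For what comes, unless something else is named, an energy here is an electronic energy at B3LYP-D3(BJ)/def2-SVP in the gas phase, and a barrier is counted from the minimum at the reactant end of the path. Likewise, by bond order is meant the Wiberg bond order in the IAO basis, by charge the IAO charge. Begin with H4: how far does it stand from C3, and how far from C4, at a point near the start of the stretch? At 6% of the stretch of the path in which the bonds change the electronic energy at B3LYP-D3(BJ)/def2-SVP in the gas phase is 2.4 kcal/mol above the minimum at the reactant end of the path, with H4-C3 at 1.79 Å (bond order 0.11), H4-C4 at 1.14 Å (0.79).

A sceptic wants the summit located, and not assumed. Where does the transition state lie? The transition state comes at 50% of the stretch of the path in which the bonds change. And how high is it? The calculation finds a barrier in electronic energy above the minimum at the reactant end of the path at B3LYP-D3(BJ)/def2-SVP in the gas phase that comes to 8.2 kcal/mol. Beside it stands a barrier in electronic energy above the minimum at the reactant end of the path at ωB97M-V/def2-TZVP//B3LYP-D3(BJ)/def2-SVP in the gas phase that comes to 8.5 kcal/mol.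

How far have the two bonds moved in bond order at that point? The two forming and breaking bonds have made 43% of their change in bond order at the transition state, on average: by that measure (under 40% early, over 60% late) it is central; where it lies on the way, in per cent of the stretch, is another measure. The path runs in one stage.

Now the atom itself: where does H4 stand at that point, seen from C3 and from C4? At 50% of the stretch of the path in which the bonds change the electronic energy at B3LYP-D3(BJ)/def2-SVP in the gas phase is 8.2 kcal/mol above the minimum at the reactant end of the path, with H4-C3 at 1.34 Å (bond order 0.42), H4-C4 at 1.29 Å (0.48). At 50% of that stretch the path is not yet at its end: the energy there lies 72.8 kcal/mol above the minimum at the product end of the path. The step has a reaction energy of -64.6 kcal/mol in electronic energy between the minima at the two ends of the path at B3LYP-D3(BJ)/def2-SVP in the gas phase.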